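Start with what sits on the reacting atoms in this reaction: `C[S@@:4]([CH2:7][CH:9]=[CH2:5])=[O:2]>>C[S:4][O:2][CH2:5][CH:9]=[CH2:7]`. You have a sulfur, S4, and three groups hang on it: a methyl group that carries no label, the oxygen O2, drawn with a double bond to sulfur, and the methylene carbon C7. What lies beyond C7? Next comes C9, which carries one hydrogen and is joined by a double bond to C5, a methylene end. The sulfur is drawn with a defined configuration, so the reactant is written as one stereoisomer at S4.

As drawn, from left to right, this step is a [2,3]-sigmatropic rearrangement of an allylic sulfoxide or selenoxide (the Mislow-Evans type).

Which atoms do you watch? There are five: S4, O2, C5, C9 and C7. The methyl group stays on S4, and none of its bonds changes. How many molecules take part? Just one, and one comes out: reactant and product are isomers. In the reactant, O2 and C5 have no bond between them. C5-O2 is the new bond. C7-S4 is the bond that breaks. That leaves three bonds that change in order, as drawn. C9-C7 rises to a double bond. C5-C9 drops to a single bond. S4-O2 drops to a single bond. At the saddle point the reacting atoms form a ring of five atoms.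

What is new in the product, `[CH2:7]=[CH:9][CH2:5][O:2][S:4]C`? O2 now links S4 to C5, S4 bears just the methyl group and O2, and C7 has become the methylene end of the double bond.

On geometries from B3LYP-D3(BJ)/def2-SVP throughout: electronic energies in the gas phase, with barriers from the reactant at its lowest located minimum.

The barrier of this step: 14.3 kcal/mol at B3LYP/def2-SVP; 13.5 kcal/mol at B3LYP-D3(BJ)/def2-SVP; the move, -0.8 kcal/mol.

Among the 99 steps of its class computed alike the median move is -0.8 kcal/mol; between -1.5 kcal/mol and +0.1 kcal/mol lie eight of ten: this step lies inside that span.

For a next step of this class computed alike: add the class's median to the barrier at B3LYP/def2-SVP and allow for 0.9 kcal/mol: in eight of ten or more of these steps the sum lay that near the barrier at B3LYP-D3(BJ)/def2-SVP.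

For this step too the sum came within the allowance: 13.5 kcal/mol, 0.0 kcal/mol from its barrier at B3LYP-D3(BJ)/def2-SVP; taken as it is, the barrier at B3LYP/def2-SVP misses that at B3LYP-D3(BJ)/def2-SVP by 0.8 kcal/mol; this step is itself among the 99 steps counted. With the geometries unchanged, a better level, ωB97M-V/def2-TZVP, gives this step a barrier of 26.6 kcal/mol.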